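`COC[N:4]=[N+:7]=[N-:2].C[C:3]#[C:8]Br>>COC[n:4]1[n:7][n:2][c:8](Br)[c:3]1C`

`CC(C)(C)[N:4]=[N+:7]=[N-:2].C[C:3]#[C:8]Br>>CC(C)(C)[n:4]1[n:7][n:2][c:8](Br)[c:3]1C`

As drawn, from left to right, either reaction is a 1,3-dipolar cycloaddition of an azide to an alkyne.

Same in the methoxymethyl member and the tert-butyl member: the alkyne, with a methyl group on C3 and a bromine on C8, and the three-nitrogen azide chain N4, N7, N2, drawn with a positive charge on the middle atom N7 and a negative charge on the terminal atom N2. Two bonds form, the same two in each reaction: N4-C3 joins the substituted end of the azide to the methyl-bearing alkyne carbon, and N2-C8 joins the terminal nitrogen to the bromine-bearing carbon. No bond is drawn as breaking; every atom of both reactants stays in the product. The one change is the group on N4, directly on an atom that takes a new bond. In the methoxymethyl member, N4 carries a methylene carbon, which in turn carries an oxygen with a methyl group. In the tert-butyl member, N4 carries a carbon with three methyl groups. Each product is a triazole, a five-membered ring of N4, N7, N2, C8 and C3. Its substituents: the group from the azide on N4, the methyl group on C3, the bromine on C8. N7 and N2 carry no substituent.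

The kind of energy and the medium stay the same throughout: electronic energy, in the gas phase; the zero of both barriers is the separated molecules; a gap is called only where it is larger than 1.0 kcal/mol; the geometries come from B3LYP-D3(BJ)/def2-SVP for both levels.

For the methoxymethyl member the barrier at B3LYP/def2-SVP is 23.2 kcal/mol, for the tert-butyl member it is 24.8 kcal/mol: the two lie 1.6 kcal/mol apart, and the methoxymethyl member has the lower barrier.

At B3LYP-D3(BJ)/def2-SVP one finds a barrier of 15.8 kcal/mol for the methoxymethyl member and of 17.6 kcal/mol for the tert-butyl member; the methoxymethyl member's is the lower by 1.8 kcal/mol.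

Set against B3LYP/def2-SVP, B3LYP-D3(BJ)/def2-SVP moves the methoxymethyl member's barrier by -7.4 kcal/mol and the tert-butyl member's by -7.2 kcal/mol; with its sign, as the tert-butyl member's barrier less the methoxymethyl member's, the gap reads +1.6 kcal/mol and then +1.8 kcal/mol: a move of 0.2 kcal/mol.

For the 420 pairs counted in this class, which 327 reactions make up, by size, the median move is 6.4 kcal/mol for a barrier and 0.6 kcal/mol for a gap, and eight gaps of ten move by 1.4 kcal/mol or less; of the 213 pairs whose gap is called at B3LYP/def2-SVP, the order at B3LYP-D3(BJ)/def2-SVP is the same in 163, the reverse in 7 and too close to call in 43; this pair is one of those counted.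

Turning to a further pair of the class, what the gap is at B3LYP/def2-SVP serves as the estimate at B3LYP-D3(BJ)/def2-SVP, and eight of ten stay within 1.4 kcal/mol of that; against a gap's 0.6 kcal/mol, a barrier's own median move is 6.4 kcal/mol: twice as much or more; these numbers leave aside how near either level comes to the truth.

This pair's own move of the gap, 0.2 kcal/mol, lies within the 1.4 kcal/mol that covers eight cases of ten; the order of the two holds, with the methoxymethyl member the lower at B3LYP/def2-SVP as at B3LYP-D3(BJ)/def2-SVP.

How often such an estimate holds was counted on some computed cases of the class; for further cases it may hold less often.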